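A first look at `CN(N)C[CH:3]([OH:2])[CH2:5]C>>[H]/[O+:2]=[C-:3]/CN(C)N.C[CH3:5]` raises one question: what has to leave C3? The forecaster pictured a fragmentation in which C3 would shed its ethyl group as ethane.

What can be read off the drawing is plain. C3 carries the hydroxyl oxygen O2, the hydrogen H3, the ethyl group through C5, and the methylene joined to nitrogen. On the right of the arrow C3 keeps O2 and that methylene, and the former H3 sits on C5. So C3-C5 breaks, C3-H3 breaks and C5-H3 forms.

What would such a step cost? The forecaster thought of it as the reverse of a carbene inserting into ethane. Such insertions should run steeply downhill, so the fragmentation would have to run steeply uphill. The forecaster expected the barrier to stand well above the reaction energy. The lone pair on oxygen should help the emerging carbene. The forecaster judged that this help would leave the main cost in place. A carbon-carbon bond and a carbon-hydrogen bond would be given up for one new carbon-hydrogen bond and a divalent carbon. The forecaster inferred a figure for the barrier from that balance.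

And the shape of the saddle point? The forecaster concluded that so costly a step should have a late transition state. C3-C5 should be stretched toward cleavage there. H3 should sit roughly midway between C3 and C5, with C3-H3 stretched but unbroken.

Each of these claims needs its test, and the first concerns the path itself. How many stages does it have? The path runs in one stage, through a saddle point with a single imaginary frequency of 1146i cm-1. Which atoms carry that motion? C5-H3 makes up 79% of the stretching of the three forming and breaking bonds in the imaginary mode, C3-H3 makes up 20% of the stretching of the three forming and breaking bonds in the imaginary mode and C3-C5 makes up 1% of the stretching of the three forming and breaking bonds in the imaginary mode.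

Next, what does the step cost in energy? Barriers are counted from the minimum at the reactant end of the path; unless something else is named they are given in electronic energy, in the gas phase, at ωB97M-V/def2-TZVP//B3LYP-D3(BJ)/def2-SVP. The calculation arrives at a 60.7 kcal/mol reaction energy in electronic energy between the minima at the two ends of the path at ωB97M-V/def2-TZVP//B3LYP-D3(BJ)/def2-SVP in the gas phase. The climb to the saddle point comes out as an 86.2 kcal/mol barrier in electronic energy above the minimum at the reactant end of the path at ωB97M-V/def2-TZVP//B3LYP-D3(BJ)/def2-SVP in the gas phase. The blind forecast of 78.0 kcal/mol for the barrier in electronic energy above the minimum at the reactant end of the path at ωB97M-V/def2-TZVP//B3LYP-D3(BJ)/def2-SVP in the gas phase was 8.2 kcal/mol too low.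

Now the geometry, bond by bond, starting with the hydrogen's old partner. The optimised structures have C3-H3 at 1.11 Å at the reactant end of the path and C3-H3 at 1.22 Å at the transition state. The forecast of 1.45 Å for C3-H3 was 0.23 Å too long.

The carbon-carbon bond needs the same check. Here the optimised structures show C3-C5 at 1.53 Å at the reactant end of the path and C3-C5 at 2.28 Å at the transition state. The forecast of 2.25 Å for C3-C5 was 0.03 Å too short, which counts as a hit.

Where does H3 stand between its two carbons? C5-H3 at the transition state, 1.41 Å, is longer than C3-H3, 1.22 Å, and the new bond ends up as C5-H3 at 1.10 Å at the product end of the path.

Two further measures come next, and they need a definition: charges are IAO charges and bond orders are Wiberg bond orders in the IAO basis, at B3LYP-D3(BJ)/def2-SVP. What happens to the charges on the three atoms at the centre of the change? C3 shows 0.11 e on C3 at the reactant end of the path and -0.06 e on C3 at the transition state. H3 shows 0.10 e on H3 at the reactant end of the path and 0.17 e on H3 at the transition state. C5 shows -0.24 e on C5 at the reactant end of the path and -0.32 e on C5 at the transition state.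

What remains of each bond at the saddle point? The optimised structure has C5-H3 with a bond order of 0.32, C3-H3 with a bond order of 0.62 and C3-C5 with a bond order of 0.53. Beside them stands C3-O2 with a bond order of 1.14.

One last question remains: how far has each bond travelled? C5-H3 stands at 33% of its change in bond order, C3-H3 stands at 34% of its change in bond order and C3-C5 stands at 47% of its change in bond order. On average the three forming and breaking bonds stand at 38% of their change in bond order. The blind forecast that the transition state would be late does not hold: this is an early transition state.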